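`C/[N+:5]([O-:9])=[CH:8]/c1cccs1.C[C:2]#[C:7]C=O`

Let me look at what is drawn. N5 carries a methyl group and O9, and C8 carries a thiophene ring and one hydrogen. In the other partner, C7 carries the formyl group and C2 carries a methyl group, and those two carbons share a triple bond.

The reaction as drawn is `C/[N+:5]([O-:9])=[CH:8]/c1cccs1.C[C:2]#[C:7]C=O>>C[N:5]1[O:9][C:7](C=O)=[C:2](C)[C@H:8]1c1cccs1`.

As drawn, from left to right, this step is a 1,3-dipolar cycloaddition of a nitrone to an alkyne.

I read off the changes. Two bonds must form: C8-C2 and O9-C7. C8-N5 drops to a single bond. C2-C7 ends as a double bond in the drawn product. At the saddle point the reacting atoms form a ring of five atoms.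

Now I fix the geometries. The saddle point and the minima on both sides were optimised at B3LYP-D3(BJ)/def2-SVP. Every other level here is a single point on those geometries. Two questions are open. How high is the barrier at each level? And how far does each level stand from the geometry's own number?

The setting, unless another is named: electronic energy, B3LYP-D3(BJ)/def2-SVP, the gas phase, with a barrier measured from the complex of the two partners.

I start with the geometry's own level, where the calculation gives a 23.0 kcal/mol barrier at B3LYP-D3(BJ)/def2-SVP in the gas phase, in electronic energy, above the complex of the two partners. Next comes a 24.1 kcal/mol barrier at B3LYP/def2-SVP//B3LYP-D3(BJ)/def2-SVP in the gas phase, in electronic energy, above the complex of the two partners. I turn to the other functional and find a 24.8 kcal/mol barrier at ωB97X-D/6-311+G(d,p)//B3LYP-D3(BJ)/def2-SVP in the gas phase, in electronic energy, above the complex of the two partners. The last single point yields a 26.0 kcal/mol barrier at ωB97X-D/def2-TZVP//B3LYP-D3(BJ)/def2-SVP in the gas phase, in electronic energy, above the complex of the two partners.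

Now the two ends of the path, with the levels in the same order. The geometry's own level has a reaction energy of -31.1 kcal/mol at B3LYP-D3(BJ)/def2-SVP in the gas phase, in electronic energy, between the minima at the two ends of the path. Next I write down a reaction energy of -31.0 kcal/mol at B3LYP/def2-SVP//B3LYP-D3(BJ)/def2-SVP in the gas phase, in electronic energy, between the minima at the two ends of the path. Then comes a reaction energy of -34.2 kcal/mol at ωB97X-D/6-311+G(d,p)//B3LYP-D3(BJ)/def2-SVP in the gas phase, in electronic energy, between the minima at the two ends of the path. I close this list with a reaction energy of -33.8 kcal/mol at ωB97X-D/def2-TZVP//B3LYP-D3(BJ)/def2-SVP in the gas phase, in electronic energy, between the minima at the two ends of the path.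

Now I take the shifts in the barrier, one at a time. I begin with the dispersion term. At B3LYP-D3(BJ)/def2-SVP, in electronic energy, the D3(BJ) dispersion term lowers the barrier, counted from the complex of the two partners, by 1.1 kcal/mol. I move on to the next level. Going from B3LYP-D3(BJ)/def2-SVP to ωB97X-D/6-311+G(d,p)//B3LYP-D3(BJ)/def2-SVP, in electronic energy in the gas phase, raises the barrier, counted from the complex of the two partners, by 1.8 kcal/mol. One level remains. Going from B3LYP-D3(BJ)/def2-SVP to ωB97X-D/def2-TZVP//B3LYP-D3(BJ)/def2-SVP, in electronic energy in the gas phase, raises the barrier, counted from the complex of the two partners, by 3.0 kcal/mol.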